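Student: How close can somebody come to the transition state of this amino shift with ring closure when only the drawn structures are at hand?

Let us begin with what the forecaster could see, and what not. It had the reactant `[H]/N=[C:2](/C/[C:5](N)=[C:4](/C)N)[NH2:6]`, the product `[H]/N=[C:2]1/C[C@:5]1(N)[C:4](C)(N)[NH2:6]` and the list of bonds that change. It had no energy, no distance and no bond order. Here is what the drawing tells anyone. C2 is the carbon of the imine, and it carries the amino nitrogen N6. A methylene group links C2 to C5. C5 is joined to C4 by a double bond, and each of these two carbons bears an amino group, C4 a methyl group as well. In the step, C5-C2 forms, and with the methylene group this gives a ring of three carbons in the product. C4-N6 forms and C2-N6 breaks, so the amino group moves from C2 to C4. C5-C4 drops to a single bond. The four reacting atoms C2, C5, C4 and N6 make up a ring of four at the transition state.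

Now the reasoning toward the guesses. The forecaster argued that the lone pairs on nitrogen delocalise into the imine, and that this would make the bond from C2 to N6 hard to break. It reasoned that the reactant should also profit from the conjugation of the double bond with its amino groups. The forecaster thought that the product would give up both advantages, and that the small ring with its exocyclic imine would cost energy on top. It expected poor orbital alignment for a nitrogen that migrates inside so small a cyclic array. From all this the forecaster concluded that the climb should be a high one. The forecaster assumed that the product would lie high above the reactant, so it expected a late transition state. The three-membered ring should then be close to shut, the new bond from carbon to nitrogen should be far along, and the old one should be almost gone. The two forming bonds were guessed accordingly.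

Next comes the calculation, and the geometry is the place to start. The optimised saddle point has a C5-C2 distance of 1.61 Å at the transition state, and the forecast of 2.05 Å for C5-C2 was 0.44 Å too long. For the migrating nitrogen and its new partner the same structure shows a C4-N6 distance of 1.85 Å. The forecast of 1.95 Å for C4-N6 was 0.10 Å too long, which counts as a hit. The bond that N6 leaves behind stands at a C2-N6 distance of 1.57 Å, against a C2-N6 distance of 1.38 Å at the reactant end of the path.

How high is the climb? A convention is needed here: energies are given in electronic energy at ωB97M-V/def2-TZVP//B3LYP-D3(BJ)/def2-SVP in the gas phase, unless something else is named, and a barrier is counted from the minimum at the reactant end of the path. The calculation finds a barrier in electronic energy above the minimum at the reactant end of the path at ωB97M-V/def2-TZVP//B3LYP-D3(BJ)/def2-SVP in the gas phase that comes to 76.7 kcal/mol. On the height, the blind forecast of 62.0 kcal/mol for the barrier in electronic energy above the minimum at the reactant end of the path at ωB97M-V/def2-TZVP//B3LYP-D3(BJ)/def2-SVP in the gas phase was 14.7 kcal/mol too low.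

What remains is where on the path the saddle point sits, and that is a question of bond orders. To fix the terms, charges are IAO charges and bond orders are Wiberg bond orders in the IAO basis, at B3LYP-D3(BJ)/def2-SVP. For the ring closure, C5-C2 has covered 72% of the way to its product bond order at the transition state. For the arriving nitrogen, C4-N6 has covered 55% of the way to its product bond order, and for its departure, C2-N6 has covered 34% of the way to its product bond order. The breaking of the old C2-N6 bond is thus less far along than the forecaster had guessed. Over the whole set, the three forming and breaking bonds have made 54% of their change in bond order on average. As to the position, the blind forecast that the transition state would be late does not hold: this is a central transition state.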